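Let us put the reaction on the board: `C[Si](C)(C)[C@H:7]([O:6][CH:5]=[CH2:1])[CH:8]=[CH2:2]>>C[Si](C)(C)/[CH:7]=[CH:8]/[CH2:2][CH2:1][CH:5]=[O:6]`. Drawn on the left is an ether oxygen that joins a vinyl group to a carbon bearing a trimethylsilyl group and a second vinyl group; on the right stands an aldehyde whose chain ends in a silyl-substituted double bond. Between the two drawings C1-C2 forms and O6-C7 breaks, and the reacting atoms make a ring of six atoms, a boat, at the transition state.

The Wiberg bond orders (IAO basis, at B3LYP-D3(BJ)/def2-SVP) of the bonds that change, each at the reactant end of the path, at the transition state and at the product end: C1-C2 0.00, 0.25, 0.99; O6-C7 0.93, 0.37, 0.00; C5-O6 1.08, 1.40, 1.94; C7-C8 1.03, 1.37, 1.93; C1-C5 1.86, 1.55, 1.00; C8-C2 1.94, 1.59, 1.03.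

One of the two is the link between the methylene ends of the vinyl groups, the other the bond from the ether oxygen to the silyl-bearing carbon, and among the bonds that form or break the one furthest along at the transition state is O6-C7, which breaks, at 60% of its change in bond order; the one least far along is C1-C2, which forms, at 25%. Over the bonds that form or break (C1-C2 and O6-C7), and not over those that only change their order, the synchronicity at the transition state comes to 0.58; at 1 all of them would have gone through the same share of their change in bond order.

Atom by atom, the IAO charge, at B3LYP-D3(BJ)/def2-SVP, in e at the reactant end of the path, the transition state, the product end: C1 -0.40, -0.34, -0.29; C5 0.07, 0.15, 0.27; O6 -0.34, -0.44, -0.37; C7 -0.18, -0.26, -0.43; C8 -0.13, -0.15, -0.11; C2 -0.31, -0.21, -0.23.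

O6 is the ether oxygen on the left and the aldehyde oxygen on the right, with C5 and C7 as its neighbours at the start; among the labelled atoms O6 has become more negative by 0.10 e on the way to the transition state, more than any other. C2 is the terminal methylene carbon of the vinyl group attached to the silyl-bearing carbon, and in the product it sits in the chain next to C1; on the way to the transition state C2 has become more positive by 0.10 e: the largest such shift among the labelled atoms. The Wiberg orders of an atom's own changing bonds, summed at the reactant end of the path, then at the transition state, then at the product end: O6 (O6-C7 and C5-O6): 2.01, 1.77, 1.94, with its lowest value at the transition state; C2 (C1-C2 and C8-C2): 1.94, 1.84, 2.02, with its lowest value at the transition state.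

For the passage of the vinyl ether through this boat-shaped ring we are left with the height, and the calculation gives a barrier in electronic energy above the reactant at its lowest located minimum at ωB97M-V/def2-TZVP//B3LYP-D3(BJ)/def2-SVP in the gas phase that comes to 34.3 kcal/mol.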